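In both members the sulfine `N#CC[C:7](CC#N)=[S+:2][O-:6]` supplies the two reacting ends: C7, which carries two cyanomethyl groups and is double-bonded to S2, and O6, the oxygen on S2. The partners `[CH:8]#[C:1]Cc1ncco1` and `[CH:8]#[C:1]CC(F)(F)F` are both terminal alkynes, with C8 as the terminal carbon and C1 as the internal one, and C1 bears a methylene. C7-C8 and O6-C1 form, and a five-membered ring of C7, S2, O6, C1 and C8 closes. The one change stands on that methylene: an oxazol-2-yl group in one member, a trifluoromethyl group in the other. It sits on no atom that gains a bond, one carbon away from C1.

The forecaster reasoned that the cyanomethyl groups would make the sulfine an electron-poor partner, with the alkyne donating from its filled pi system. The forecaster judged the trifluoromethyl group a strong inductive acceptor that would make its alkyne a poorer donor and raise the barrier. The forecaster thought that the oxazol-2-yl group would pull markedly less through the methylene, and it reasoned that the flat ring could add a small dispersion-type stabilisation near the cyanomethyl arms. The forecaster expected the oxazol-2-yl member to have the lower barrier, and it thought that the intervening methylene would limit the difference.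

Energies are given in electronic energy at ωB97M-V/def2-TZVP//B3LYP-D3(BJ)/def2-SVP in the gas phase, unless something else is named, and a barrier is counted from the separated molecules. The blind forecast that the oxazol-2-yl member would have the lower barrier holds: the barrier in electronic energy above the separated molecules at ωB97M-V/def2-TZVP//B3LYP-D3(BJ)/def2-SVP in the gas phase for the trifluoromethyl member, 19.9 kcal/mol, is higher than that for the oxazol-2-yl member, 17.5 kcal/mol. In the calculation, the barrier in electronic energy above the separated molecules at ωB97M-V/def2-TZVP//B3LYP-D3(BJ)/def2-SVP in the gas phase of the oxazol-2-yl member lies 2.4 kcal/mol below that of the trifluoromethyl member. For the size of that gap, the blind forecast of 1.5 kcal/mol for the gap by which the oxazol-2-yl member would lie below the other, both barriers taken in electronic energy above the separated molecules at ωB97M-V/def2-TZVP//B3LYP-D3(BJ)/def2-SVP in the gas phase, came out 0.9 kcal/mol too small, which counts as a hit.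

What remains is the transition state of each member. The group stands one carbon from C1. The bond to ask about then is O6-C1, the one that closes onto that carbon, and the second new bond is C7-C8, at the terminal carbon. The optimised saddle point of the oxazol-2-yl member shows lengths of 2.15 Å for C7-C8 and 2.24 Å for O6-C1 at the transition state of the oxazol-2-yl member, and that of the trifluoromethyl member shows lengths of 2.19 Å for C7-C8 and 2.26 Å for O6-C1 at the transition state of the trifluoromethyl member. For the charges that now come in, by bond order is meant the Wiberg bond order in the IAO basis, by charge the IAO charge, at B3LYP-D3(BJ)/def2-SVP. The two members are about the same in the O6-C1 distance, the charge on C7, the charge on O6, the charge on C8 and the charge on C1, all at the transition state. Turning to the bond at the terminal carbon, C7-C8 at the transition state of the oxazol-2-yl member, 2.15 Å, is shorter than that bond at the transition state of the trifluoromethyl member, 2.19 Å. On the position along the path, the transition state is early in both members.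

At the product end of the step, the reaction energy in electronic energy between the separate, relaxed molecules of the two sides at ωB97M-V/def2-TZVP//B3LYP-D3(BJ)/def2-SVP in the gas phase for the oxazol-2-yl member, -57.5 kcal/mol, is lower than that for the trifluoromethyl member, -55.8 kcal/mol. One further comparison concerns the barriers of the two members: the barrier in electronic energy above the separated molecules at B3LYP-D3(BJ)/def2-SVP in the gas phase for the oxazol-2-yl member, 6.9 kcal/mol, is lower than that for the trifluoromethyl member, 10.2 kcal/mol.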